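`O=c1o[cH:3][cH:2][cH:6][cH:8]1.O=[N+]([O-])/[CH:7]=[CH:4]/C1CC1>>O=C1O[C@@H:3]2[CH:2]=[CH:6][C@H:8]1[C@@H:7]([N+](=O)[O-])[C@@H:4]2C1CC1`

`O=c1o[cH:3][cH:2][cH:6][cH:8]1.CC/[CH:4]=[CH:7]/[N+](=O)[O-]>>CC[C@H:4]1[C@H:3]2OC(=O)[C@H:8]([CH:6]=[CH:2]2)[C@@H:7]1[N+](=O)[O-]`

The two reactions shown share their class: either one, taken from left to right as drawn, is a Diels-Alder reaction of a 2-pyrone with an alkene.

One group is swapped between the two structures: C4 carries a cyclopropyl ring in the cyclopropyl member and an ethyl chain in the ethyl member. The left-hand side of each reaction holds two molecules. One is the pyrone, with the ring carbons C3, C2, C6 and C8 in a row and the ring oxygen on C3. The other is an alkene with its double bond between C7 and C4, a nitro group on C7 and the varied group on C4. The right-hand side of each reaction holds one bicyclic molecule. Reading the two sides against each other, the same changes appear in both members. C8-C7 forms, and C3-C4 forms. No bond breaks outright. C7-C4 drops to a single bond. In the old pyrone ring, C2-C3 drops to a single bond, C8-C6 drops to a single bond, and C6-C2 rises to a double bond. The new bonds give the product a new six-membered carbon ring. On the left-hand side the varied group stands on C4 as an alkene carbon. On the right-hand side it stands on C4 as a ring carbon bonded to C3. On both sides it is attached directly to an atom whose bonds change.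

A difference of 1.0 kcal/mol or less is too close to call; above that, the lower reaction energy is the more negative or less positive one; the same structures, those optimised in the gas phase, are used in both media; the reaction energies compared are electronic ones, from the single level B3LYP-D3(BJ)/def2-SVP; one definition serves both members: right-hand side less left-hand side, taken between the separate, relaxed molecules of the two sides.

In the gas phase the reaction energy of the cyclopropyl member is -24.1 kcal/mol and that of the ethyl member -25.3 kcal/mol: a difference of 1.2 kcal/mol, and the ethyl member lies lower.

In a conductor-like polarizable continuum model of acetonitrile, -20.6 kcal/mol is computed as the reaction energy of the cyclopropyl member, -22.9 kcal/mol as that of the ethyl member; the ethyl member's reaction energy is the lower of the two, by 2.3 kcal/mol.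

Subtracting the cyclopropyl member's reaction energy from the ethyl member's gives the energy of a formal exchange: the ethyl member's reaction forwards, the cyclopropyl member's backwards.

The shifts from the gas phase to the conductor-like model of acetonitrile are +3.5 kcal/mol (the cyclopropyl member) and +2.4 kcal/mol (the ethyl member); the difference reads -1.2 kcal/mol in the gas phase and -2.3 kcal/mol in the conductor-like model of acetonitrile and so changes by 1.1 kcal/mol.

In this class, where 168 pairs of 123 reactions are counted, by size, reaction energies shift by 0.9 kcal/mol in the median and differences change by 0.4 kcal/mol; eight in ten differences change by no more than 0.8 kcal/mol; a lower member can be named in the gas phase in 118 pairs: in the conductor-like model of acetonitrile the same member is lower in 110, the other in none, and the call is too close in 8; this pair was itself counted for the class.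

On a further pair from this class, the difference in the conductor-like model of acetonitrile can be put equal to the one in the gas phase, a rule that is off by 0.8 kcal/mol or less eight times out of ten; of the 118 ranked pairs the ranking survives in 110; one reaction energy alone shifts by 0.9 kcal/mol in the median, at least double the 0.4 kcal/mol of a difference; the counts compare one setting with the other and give no verdict on the continuum model.

For this pair the rule is off by 1.1 kcal/mol, a miss outside the 0.8 kcal/mol that covers eight pairs in ten; the ethyl member stays the lower member, in the gas phase and in the conductor-like model of acetonitrile.

How often such an estimate holds was counted on some computed cases of the class; for further cases it may hold less often.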